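All the forecaster had in front of it was the drawing of the step, the bonds that change, the level and the medium, and it had no number of the calculation.

The step as drawn is `C[n:8]1[n:9][n:5][c:4](-c2ccc(F)o2)[n:1]1>>C[N-:8][N+:1]#[C:4]c1ccc(F)o1.[N:9]#[N:5]`. The step drawn here, read from left to right, is a loss of dinitrogen from a 2,5-disubstituted tetrazole to a nitrile imine.

Read off the drawing, the reactant is a five-membered ring of four nitrogens and one carbon. A methyl group stands on N8, and C4 carries a furan ring with a fluorine on it. The ring bonds C4-N5 and N8-N9 break. N9 and N5 leave as dinitrogen, while N8, N1 and C4 stay behind as a chain, with the methyl group at one end and the furan ring at the other. On the product side N1 carries the positive formal charge and N8 the negative one, and C4 and N1 are drawn with a triple bond between them.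

The forecaster reasoned that the two ring bonds would break together. It expected the barrier to absorb the loss of the ring's stabilisation. It also reasoned that the two breaking sigma bonds would be only partly paid for at the transition state by the two emerging triple bonds. From those costs the forecaster inferred a figure for the barrier. The forecaster judged that the furan ring and the methyl group would shift that figure only slightly.

For the geometry, the forecaster assumed that the step would be roughly thermoneutral to mildly endothermic. It reasoned that such a step should have a central transition state. Both breaking bonds should be stretched well beyond bonding distance at that point, yet they should still be far from separated. The forecaster expected C4-N5 to stretch further than N8-N9. It reasoned that C4-N5 would be the longer and softer bond of the pair, and that its carbon would be the more polarisable end. The forecaster concluded with one guessed length for each bond and a central transition state.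

Now to the climb itself. Unless something else is named, an energy here is an electronic energy at ωB97M-V/def2-TZVP on geometries from B3LYP-D3(BJ)/def2-SVP in the gas phase, and a barrier is counted from the reactant at its lowest located minimum. The calculation puts the price of losing dinitrogen at a 51.0 kcal/mol barrier in electronic energy above the reactant at its lowest located minimum at ωB97M-V/def2-TZVP//B3LYP-D3(BJ)/def2-SVP in the gas phase. The blind forecast of 42.0 kcal/mol for the barrier in electronic energy above the reactant at its lowest located minimum at ωB97M-V/def2-TZVP//B3LYP-D3(BJ)/def2-SVP in the gas phase came out 9.0 kcal/mol too low. The finished step, nitrile imine plus dinitrogen, comes with a reaction energy in electronic energy between the separate, relaxed molecules of the two sides at ωB97M-V/def2-TZVP//B3LYP-D3(BJ)/def2-SVP in the gas phase that comes to 24.5 kcal/mol. In electronic energy at this level, the step is more endothermic than the forecaster assumed. The path has a single stage.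

The ring bonds come next. The path opens with C4-N5 measuring 1.36 Å at the reactant end of the path and reaches C4-N5 measuring 1.80 Å at the transition state. The forecast of 2.10 Å for C4-N5 came out 0.30 Å too long. The other ring bond opens with N8-N9 measuring 1.33 Å at the reactant end of the path and reaches N8-N9 measuring 2.07 Å at the transition state. On N8-N9, the forecast of 1.95 Å for N8-N9 came out 0.12 Å too short, which counts as a hit. The guess that C4-N5 would stretch further than N8-N9 does not hold: N8-N9 is the more stretched at the transition state.

Distances are one view of the saddle point, and the bonding is another. The charges are IAO charges and the bond orders are of Wiberg's kind, in the IAO basis, at B3LYP-D3(BJ)/def2-SVP. The two departing fragments have a bond order of 1.79 for C4-N1 at the transition state, a bond order of 2.47 for N9-N5 and a bond order of 1.44 for N1-N8. Among the charges, the path has N8 with a charge of 0.15 e at the reactant end of the path and N8 with a charge of -0.15 e at the transition state. The atom on the other side of the ring has its own pair, N5 with a charge of -0.22 e at the reactant end of the path and N5 with a charge of -0.07 e at the transition state.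

That leaves the two bonds that break. The bond order of C4-N5 at the transition state, 0.54, is larger than that of N8-N9, 0.38. C4-N5 stands at 59% of its change in bond order at the transition state, and N8-N9 stands at 71% of its change in bond order. The two breaking bonds have made 65% of their change in bond order on average. The blind forecast that the transition state would be central does not hold: the transition state is late.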